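Consider the trimethylsilyl member and the dimethoxymethyl member of a series of additions of an alkyne to the ketene `O=C=C(Cl)Cl`. The trimethylsilyl member is drawn as `O=[C:7]=[C:3](Cl)Cl.C[Si](C)(C)[C:5]#[C:9]C(F)(F)F>>C[Si](C)(C)[C:5]1=[C:9](C(F)(F)F)[C:7](=O)[C:3]1(Cl)Cl`, and the dimethoxymethyl member as `O=[C:7]=[C:3](Cl)Cl.COC(OC)[C:5]#[C:9]C(F)(F)F>>COC(OC)[C:5]1=[C:9](C(F)(F)F)[C:7](=O)[C:3]1(Cl)Cl`. In both, and in the two further members, C3 carries the two chlorines and C7 the oxygen, while C5 carries the group that varies and C9 the trifluoromethyl group. The ketene is the same molecule throughout. Two bonds form, C3-C5 and C7-C9. C3-C7 drops to a single bond, and C9-C5, triple in the alkyne, is double in the product. Each product holds a four-membered carbon ring with a ketone in it and a carbon bearing two chlorines.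

What differs sits on C5 alone, directly on a carbon that takes up a new bond. C3-C5 thus closes beside the varied group, and C7-C9 closes beside the trifluoromethyl group. The two further alkynes are `FC(F)(F)[C:9]#[C:5]C1OCCO1`, the 1,3-dioxolan-2-yl member, and `FC(F)(F)[C:9]#[C:5]Cc1ccccc1`, the benzyl member. Read by the atom joined to C5, the series falls into three sets: silicon in the trimethylsilyl member; a carbon with two oxygens on it in the dimethoxymethyl and 1,3-dioxolan-2-yl members, the oxygens being tied into a ring in the latter; and a methylene carbon carrying a phenyl ring in the benzyl member.

How high is the climb to the transition state in each of these sets? Unless the sentence names something else, read every energy as electronic energy at ωB97M-V/def2-TZVP on geometries from B3LYP-D3(BJ)/def2-SVP in the gas phase and every barrier as measured from the complex of the two partners. Across the series, in rising order of the barrier in electronic energy above the complex of the two partners at ωB97M-V/def2-TZVP//B3LYP-D3(BJ)/def2-SVP in the gas phase: the trimethylsilyl member, 20.7 kcal/mol; the 1,3-dioxolan-2-yl member, 22.4 kcal/mol, and the benzyl member, 22.7 kcal/mol, about the same; the dimethoxymethyl member, 24.7 kcal/mol. These four barriers span a range of 4.0 kcal/mol between the lowest and the highest value of the barrier in electronic energy above the complex of the two partners at ωB97M-V/def2-TZVP//B3LYP-D3(BJ)/def2-SVP in the gas phase in the series.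

The far end of the path is the next question: how far down does each four-membered ring lie? The ring bearing silicon closes with a reaction energy for the trimethylsilyl member of -46.5 kcal/mol in electronic energy between the minima at the two ends of the path at ωB97M-V/def2-TZVP//B3LYP-D3(BJ)/def2-SVP in the gas phase. The ring bearing the open pair of oxygens closes with a reaction energy for the dimethoxymethyl member of -52.4 kcal/mol in electronic energy between the minima at the two ends of the path at ωB97M-V/def2-TZVP//B3LYP-D3(BJ)/def2-SVP in the gas phase. Its tied counterpart closes with a reaction energy for the 1,3-dioxolan-2-yl member of -53.2 kcal/mol in electronic energy between the minima at the two ends of the path at ωB97M-V/def2-TZVP//B3LYP-D3(BJ)/def2-SVP in the gas phase. The ring with the phenyl-bearing methylene closes with a reaction energy for the benzyl member of -51.8 kcal/mol in electronic energy between the minima at the two ends of the path at ωB97M-V/def2-TZVP//B3LYP-D3(BJ)/def2-SVP in the gas phase.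

Back at the transition state, which of the two new bonds has come further, and how far has each come? Here the bond orders are of Wiberg's kind, in the IAO basis, at B3LYP-D3(BJ)/def2-SVP. In the calculation, the transition state is early in all four members. C7-C9 is further along than C3-C5 at the transition state of the trimethylsilyl member. C3-C5 stands at 9% of its change in bond order at the transition state of the trimethylsilyl member, and C7-C9 stands at 39% of its change in bond order. C3-C5 stands at 10% of its change in bond order at the transition state of the dimethoxymethyl member, and C7-C9 stands at 41% of its change in bond order. C3-C5 stands at 9% of its change in bond order at the transition state of the 1,3-dioxolan-2-yl member, and C7-C9 stands at 41% of its change in bond order. C3-C5 stands at 9% of its change in bond order at the transition state of the benzyl member, and C7-C9 stands at 43% of its change in bond order.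

The same two bonds can also be read as lengths. The optimised structures have C3-C5 at 2.85 Å and C7-C9 at 1.88 Å at the transition state of the trimethylsilyl member and C3-C5 at 2.95 Å and C7-C9 at 1.87 Å at the transition state of the dimethoxymethyl member. The remaining two structures have C3-C5 at 2.92 Å and C7-C9 at 1.87 Å at the transition state of the 1,3-dioxolan-2-yl member and C3-C5 at 2.89 Å and C7-C9 at 1.85 Å at the transition state of the benzyl member.

And the C3-C5 distance at the transition state: does it go along with the barrier?

Among the four members, in every pair that differs in both, the lower barrier in electronic energy above the complex of the two partners at ωB97M-V/def2-TZVP//B3LYP-D3(BJ)/def2-SVP in the gas phase goes with the shorter C3-C5 distance at the transition state; in one further pair the barrier differs though that distance does not.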